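`C[S@:1](=O)[O:7][CH2:3][C:5]#[C:2]c1ncco1`

C2-S1 forms and C3-O7 breaks in `C[S@:1](=O)[O:7][CH2:3][C:5]#[C:2]c1ncco1>>C[S@:1](=O)(=[O:7])[C:2](c1ncco1)=[C:5]=[CH2:3]`. As drawn, from left to right, this step is a [2,3] rearrangement of a propargyl sulfinate to an allenyl sulfone.

On the left stands the sulfinate ester. S1 carries a methyl group and a doubly bonded oxygen, and its third bond runs to O7. O7 links S1 to the methylene carbon C3, C3 is bonded to C5, and C5 is joined by a triple bond to C2. The alkyne carbon C2 carries an oxazole ring, attached through the ring carbon that lies between the ring nitrogen and the ring oxygen. That ring has five atoms.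

On the right stands the allenyl sulfone. S1 now has four bonded partners: the methyl group, the original doubly bonded oxygen, O7 and C2. O7-S1 rises to a double bond, and O7 now has S1 as its sole partner. C5-C3 rises to a double bond, which makes C3 a terminal methylene. C2-C5 drops to a double bond, and C5 becomes the middle carbon of the allene, with one double bond to C3 and one to C2. C2 now bears three partners: S1, the oxazole ring and C5.

Each reaction energy is taken between the reactant and the product, each at its lowest located minimum; the geometries come from B3LYP-D3(BJ)/def2-SVP and stay the same at both levels; all energies are electronic energies in the gas phase. From B3LYP-D3(BJ)/def2-SVP to B3LYP-D3(BJ)/def2-TZVP this step's reaction energy goes from 0.3 kcal/mol to -13.6 kcal/mol; the shift is -13.9 kcal/mol; the reaction energy's sign turns between the two levels. Over 78 counted steps of this class, the median shift is -14.3 kcal/mol, with eight of ten between -15.3 kcal/mol and -13.1 kcal/mol; this step, one of those counted, lies inside that span. As to a further step of the class, the reaction energy at B3LYP-D3(BJ)/def2-TZVP is estimated as the one at B3LYP-D3(BJ)/def2-SVP less 14.3 kcal/mol, give or take 1.2 kcal/mol, as far as that span reaches from the median; what the margin covers is the shift's spread among the counted steps, not the error of either level. Applied to this step, the rule turns 0.3 kcal/mol into -14.0 kcal/mol (less 14.3 kcal/mol); the calculation at B3LYP-D3(BJ)/def2-TZVP has -13.6 kcal/mol; the two values lie 0.4 kcal/mol apart, inside the margin.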